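In `CC(C)[C:1](=[CH2:2])/[CH:6]=[CH:4]\[CH3:5]` the isopropyl group sits on C1, which also carries the terminal methylene C2 and is joined to C6. C6 is doubly bonded to C4, and C4 bears the methyl carbon C5, whose hydrogen H5 is the atom that moves. The product is `CC(C)/[C:1]([CH3:2])=[CH:6]/[CH:4]=[CH2:5]`. Going from one drawing to the other, H5-C5 breaks and H5-C2 forms. C5-C4 rises to a double bond and C6-C1 rises to a double bond, while C4-C6 drops to a single bond and C1-C2 drops to a single bond. Everything happens within one molecule, through one saddle point. How high does that saddle point lie, and how does the figure depend on the way it is quoted? A convention comes before any value: energies are given in electronic energy at ωB97M-V/def2-TZVP//B3LYP-D3(BJ)/def2-SVP in the gas phase, unless something else is named, and a barrier is counted from the reactant at its lowest located minimum. In that convention the calculation finds a 37.6 kcal/mol barrier in electronic energy above the reactant at its lowest located minimum at ωB97M-V/def2-TZVP//B3LYP-D3(BJ)/def2-SVP in the gas phase. The kind of energy is varied next, one correction at a time. With the vibrational ground level included, the step has a 34.9 kcal/mol barrier in electronic energy with zero-point energy above the reactant at its lowest located minimum at ωB97M-V/def2-TZVP//B3LYP-D3(BJ)/def2-SVP in the gas phase. Thermal terms lead to a 34.3 kcal/mol barrier in enthalpy above the reactant at its lowest located minimum at ωB97M-V/def2-TZVP//B3LYP-D3(BJ)/def2-SVP in the gas phase. The next kind yields a 35.6 kcal/mol barrier in free energy (harmonic, 1 atm) above the reactant at its lowest located minimum at ωB97M-V/def2-TZVP//B3LYP-D3(BJ)/def2-SVP in the gas phase. With the soft vibrations treated differently, the computed value is a 35.5 kcal/mol barrier in free energy (low modes after Grimme, 1 atm) above the reactant at its lowest located minimum at ωB97M-V/def2-TZVP//B3LYP-D3(BJ)/def2-SVP in the gas phase. The standard state of a free energy for dissolved species is a fixed reference concentration for every species, in place of the fixed reference pressure used for a gas. What do other levels give on the same geometries? Side by side, the barrier in electronic energy above the reactant at its lowest located minimum in the gas phase, always with the saddle point and the minima on both sides as optimised at B3LYP-D3(BJ)/def2-SVP, comes to 33.3 kcal/mol at B3LYP-D3(BJ)/def2-SVP, 37.2 kcal/mol at M06-2X/6-311+G(d,p), 37.2 kcal/mol at M06-2X/6-31G(d), 32.5 kcal/mol at PBE0-D3(BJ)/def2-TZVP and 37.6 kcal/mol at ωB97M-V/def2-TZVP. Against the level of the geometry itself, in electronic energy in the gas phase, the change from B3LYP-D3(BJ)/def2-SVP to M06-2X/6-311+G(d,p)//B3LYP-D3(BJ)/def2-SVP raises the barrier, counted from the reactant at its lowest located minimum, by 3.9 kcal/mol. For the other functional, in electronic energy in the gas phase, the change from B3LYP-D3(BJ)/def2-SVP to PBE0-D3(BJ)/def2-TZVP//B3LYP-D3(BJ)/def2-SVP moves the barrier, counted from the reactant at its lowest located minimum, by 0.7 kcal/mol, which counts as about the same. The medium is the remaining setting. For the polar continuum, going from the gas phase to the SMD (solvation model based on density) continuum model of acetonitrile at B3LYP-D3(BJ)/def2-SVP, in electronic energy, moves the barrier, counted from the reactant at its lowest located minimum, by 0.2 kcal/mol, which counts as about the same. For the other one, going from the gas phase to the SMD (solvation model based on density) continuum model of toluene at B3LYP-D3(BJ)/def2-SVP, in electronic energy, moves the barrier, counted from the reactant at its lowest located minimum, by 0.1 kcal/mol, which counts as about the same. Quoted at the reference concentration, the same saddle point gives a 35.5 kcal/mol barrier in free energy (low modes after Grimme, 1 M) above the reactant at its lowest located minimum at ωB97M-V/def2-TZVP//B3LYP-D3(BJ)/def2-SVP in the gas phase.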